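The ring where the bonds change has five atoms at the transition state of this step: `Clc1ccc([N:1]=[N+:8]=[N-:3])cc1.NC(=O)[CH:4]=[CH2:2]>>NC(=O)[C@@H:4]1[N:1](c2ccc(Cl)cc2)[N:8]=[N:3][CH2:2]1`. Its members are N1, N8 and N3 from the azide and C4 and C2 from the alkene, and in the calculation's transition state the amide carbonyl group is s-trans to the reacting C4-C2 double bond.

Start with the left side. The azide is a chain of three nitrogens on a chlorophenyl ring, with chlorine para to the chain. N1 is the nitrogen attached to that ring, N8 is the middle one with the formal plus charge, and N3 is the end one with the formal minus charge.

Now the right side. The partner has just two alkene carbons and an amide group. C4 bears the amide group and one hydrogen, and C2 is the methylene end.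

Which ends meet? The product answers that from its connectivity: N1 is bonded to C4, and N3 is bonded to C2. Two bonds form, N1-C4 and N3-C2. N1-N8 drops to a single bond, and C4-C2 drops to a single bond as well. N3-N8 is drawn as a double bond on both sides of the arrow, while the formal charges on N8 and N3 are gone from the product.

Next, count neighbours in the product as drawn, which has a five-membered ring. N1 has three: the chlorophenyl carbon, N8 and C4. C4 has four different ones: hydrogen, the amide carbon, N1 and C2, and the product is drawn as one enantiomer at that centre. The amide group and the chlorine carry no labels, and no bond changes there.

How high is the saddle point for this ring closure?

Each number in a solvent rests on single points at the gas-phase geometries, in electronic energy at B3LYP-D3(BJ)/def2-SVP, and is set against the gas phase; the barrier is counted from the complex of the two partners; up to 0.5 kcal/mol counts as about the same.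

The calculation gives a barrier of 16.4 kcal/mol in the gas phase.

With the conductor-like model, acetonitrile raises the barrier by 0.7 kcal/mol; toluene raises it by 0.4 kcal/mol: the second counts as about the same as in the gas phase.

With SMD, acetonitrile lowers the barrier by 0.3 kcal/mol; toluene lowers it by 0.9 kcal/mol: the first counts as about the same as in the gas phase.

Between the conductor-like model and SMD the barrier differs most for toluene: by 1.3 kcal/mol, SMD's being the lower.

By charge is meant the IAO charge.

The labelled atoms are N1, N8 and N3, the azide nitrogens with N1 on the chlorophenyl ring, and C4 and C2, the alkene carbons with C4 bearing the amide group; at them N1-C4 and N3-C2 form, N1-N8 and C4-C2 drop to a single bond, and N3-N8 is drawn double on both sides.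

At the transition state the labelled atoms bear 0.28 e less charge, signs aside, than at the reactant end of the path.

Of every 100 steps computed alike whose labelled atoms bear over 0.10 e less charge, signs aside, at the transition state, acetonitrile in the conductor-like model lowers the barrier in 31, leaves it about the same in 36 and raises it in 33: this step is one of the 33 with the higher barrier; in SMD acetonitrile leaves this step's barrier about the same.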